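Which bonds change in `C[C:6](/[CH:1]=[C:4](/c1cccc(F)c1)[CH:3]=[CH2:9])=[C:7]=O>>C[C:6]1=[CH:1][C:4](c2cccc(F)c2)=[CH:3][CH2:9][C:7]1=O`, what sits at each reacting atom, and how high is the barrier of this step?

As drawn, from left to right, this step is a six-electron ring closure of a dienylketene to a cyclohexa-2,4-dienone.

At one end of the reactant stands the ketene: C7 carries the oxygen by a double bond and is double-bonded to C6, and C6 bears a methyl group. C6 is joined by a single bond to C1, a carbon with one hydrogen, and C1 is double-bonded to C4. C4 bears the meta-fluorophenyl group and is joined by a single bond to C3. C3 and C9 make up a vinyl group on C4: C3 carries one hydrogen, and C9 is the methylene end. As drawn, C6 and the vinyl group stand cis across the double bond between C1 and C4. The chain of six carbons runs C7, C6, C1, C4, C3, C9, and its two ends are the atoms that meet.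

C7-C9 forms, the one new bond of the step, and no bond breaks. C7-C6 drops to a single bond. C6-C1 rises to a double bond. C1-C4 drops to a single bond. C4-C3 rises to a double bond. C3-C9 drops to a single bond. The bonds to the methyl group, the meta-fluorophenyl group and the oxygen stay in place as drawn.

The product has a new six-membered carbocycle, closed by the bond between C7 and C9: C7 is now a ketone carbon, and C9 is a ring methylene.

Gas phase, electronic energies, barriers from the minimum at the reactant end of the path; the geometries come from B3LYP-D3(BJ)/def2-SVP. 6.3 kcal/mol at B3LYP-D3(BJ)/def2-SVP, 10.0 kcal/mol at ωB97M-V/def2-TZVP: this step's barrier moves by +3.7 kcal/mol between the two. Over 53 steps of the class, computed alike, that change has a median of +3.7 kcal/mol; its middle eight tenths run from +3.3 kcal/mol to +3.9 kcal/mol: this step lies inside that span. What to allow for on a next step of this class computed alike: 0.4 kcal/mol around the barrier at B3LYP-D3(BJ)/def2-SVP with the class's median added, as in eight of ten or more of these steps. For this step too the sum came within the allowance: 10.0 kcal/mol, 0.0 kcal/mol from its barrier at ωB97M-V/def2-TZVP; without the median added the miss is 3.7 kcal/mol; this step is one of the 53 steps counted.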